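`C/[N:6]=[N+:1](\C)[N-:2]C(=O)C(F)(F)F.COC[C:7]#[CH:3]`

Both reactions use the same alkyne, `[CH:3]#[C:7]COC`, and the same chain of three nitrogens, with a methyl group on N6 and another on N1. In each, the end carbon of the alkyne, C3, which carries the hydrogen, meets N6, and the inner carbon, C7, which carries the methoxymethyl arm, meets N2. The trifluoroacetyl member is drawn as `C/[N:6]=[N+:1](\C)[N-:2]C(=O)C(F)(F)F.COC[C:7]#[CH:3]>>COC[C:7]1=[CH:3][N:6](C)[N:1](C)[N:2]1C(=O)C(F)(F)F`, and the acetyl member as `CC(=O)[N-:2]/[N+:1](C)=[N:6]/C.COC[C:7]#[CH:3]>>COC[C:7]1=[CH:3][N:6](C)[N:1](C)[N:2]1C(C)=O`. N6-C3 forms, N2-C7 forms, C3-C7 drops from a triple to a double bond, and N6-N1 drops to a single bond. The drawn product is a five-membered ring of three nitrogens and two carbons.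

Reading the two drawings side by side, one thing differs: the group on N2, trifluoroacetyl in one member and acetyl in the other. The carbonyl carbon of that group is bound directly to N2, and N2 is one end of the new bond N2-C7. The change therefore sits on a reacting atom. The atoms that differ are three fluorines in place of three hydrogens, on the carbon two bonds away from N2.

That leaves three questions for a chemist planning this reaction. How high is the barrier with each group? How far has each new bond come at the transition state? Where does each reaction end?

For the energies, the level is ωB97M-V/def2-TZVP//B3LYP-D3(BJ)/def2-SVP in the gas phase, the energies are given in electronic energy and a barrier is counted from the separated molecules, unless something else is named. From the trifluoroacetyl member to the acetyl member the barrier in electronic energy above the separated molecules at ωB97M-V/def2-TZVP//B3LYP-D3(BJ)/def2-SVP in the gas phase goes down by 1.2 kcal/mol, from 10.1 kcal/mol to 8.9 kcal/mol.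

Now the transition states, where the five reacting atoms N6, N1, N2, C7 and C3 form a ring in both members. For the bonds, bond orders are Wiberg bond orders in the IAO basis, at B3LYP-D3(BJ)/def2-SVP. N2-C7 is the new bond at the changed group, and N6-C3 is the new bond at the other end of the chain. Setting the two members next to each other, the two members are about the same in the mean share of their change in bond order that the two forming bonds have made, the share of its change in bond order that N6-C3 has made, the share of its change in bond order that N2-C7 has made and the synchronicity, all at the transition state. As for the position along the path, the transition state is early in both members.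

Then the end of the path, with the ring closed. Here the reaction energy in electronic energy between the separate, relaxed molecules of the two sides at ωB97M-V/def2-TZVP//B3LYP-D3(BJ)/def2-SVP in the gas phase for the acetyl member, -66.3 kcal/mol, is lower than that for the trifluoroacetyl member, -63.3 kcal/mol.

One last look at the two barriers: the barrier in electronic energy above the separated molecules at B3LYP-D3(BJ)/def2-SVP in the gas phase for the trifluoroacetyl member, 3.5 kcal/mol, and that for the acetyl member, 2.7 kcal/mol, are about the same.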